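Bonds to make and break, read from the drawing: `C/[N:8]=[CH:2]/[CH-:5][N+:1]#[C:9]c1ccc(C(F)(F)F)cc1>>C[n:8]1[cH:2][cH:5][n:1][c:9]1-c1ccc(C(F)(F)F)cc1`. As drawn, from left to right, this step is a ring closure of a C-imidoyl nitrile ylide to an imidazole.

One new bond has to be made, C9-N8, and the drawing asks for none to be broken. The reactant is an open chain. A methyl group stands on N8, N8 is double-bonded to C2, C2 is singly bonded to C5, C5 is singly bonded to N1, and N1 is triple-bonded to C9. C2 and C5 carry one hydrogen each. The formal charges are on neighbouring atoms: plus on N1, minus on C5. The product carries no formal charge. C9 is the chain end on the aryl side and bears a phenyl ring with a trifluoromethyl group at its para position. N8 is the reacting atom at the other end of the chain, and C9-N8 closes a five-membered ring made of N8, C2, C5, N1 and C9. Note for later: I write the product with localised double bonds to keep track of the bookkeeping. In that form, C5-C2 rises to a double bond and C2-N8 drops to a single bond. C9-N1, triple in the reactant, is double in the product. N8 ends with three partners: C2, C9 and the methyl carbon. C9 ends bonded to both nitrogens and to the aryl ring.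

A barrier is counted from the reactant at its lowest located minimum; a solvent model enters by single points alone, on the geometries optimised in the gas phase; all barriers rest on electronic energies from B3LYP-D3(BJ)/def2-SVP. For this step the calculation gives a barrier of 1.6 kcal/mol in the gas phase and of 2.0 kcal/mol in a conductor-like polarizable continuum model of toluene: the change of medium shifts the barrier by +0.4 kcal/mol. Among the steps counted for the class, 77 in all, a median shift of +0.5 kcal/mol is found, and a span of +0.2 kcal/mol to +0.7 kcal/mol for eight of ten; this step belongs to those counted and lies within that span. Turning to a further step of this class, the barrier in the gas phase plus 0.5 kcal/mol serves as the estimate of the one in the conductor-like model of toluene, plus or minus 0.3 kcal/mol (so far does the span reach from its median); that margin is on the change of medium alone; more than half of the median shift is margin here (0.3 kcal/mol of 0.5 kcal/mol): the direction carries to a further step, the size much less so. Carried out on this step, the rule gives 1.6 kcal/mol plus 0.5 kcal/mol, that is 2.1 kcal/mol; the barrier computed in the conductor-like model of toluene is 2.0 kcal/mol; the gap, 0.1 kcal/mol, lies inside the margin; had nothing been added, 0.4 kcal/mol would lie between the two.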